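What is the barrier of the step `Br[C:2]([CH:9]=[CH2:6])=[CH2:1].COC(OC)[CH:3]=[O:8]>>COC(OC)[C@@H:3]1[CH2:6][CH:9]=[C:2](Br)[CH2:1][O:8]1`, and how far does the quoted number depend on the level of theory and the medium?

The diene `[CH2:6]=[CH:9][C:2](=[CH2:1])Br` carries bromine on C2, one of its two inner carbons. C2 is doubly bonded to the methylene end C1 and singly bonded to C9, which bears the other methylene end, C6. The aldehyde `COC([CH:3]=[O:8])OC` has a dimethoxymethyl group on its carbonyl carbon C3, and C3 is doubly bonded to O8. The step drawn here, read from left to right, is a hetero-Diels-Alder reaction of a diene with a heterodienophile. The bonds C6-C3 and C1-O8 form, C9-C2 rises to a double bond, and C6-C9, C2-C1 and C3-O8 each drop to a single bond. The transition state is endo, with the dimethoxymethyl group as the reference group, and in it the reacting atoms form a ring of six atoms. The product `COC(OC)[C@@H:3]1[CH2:6][CH:9]=[C:2](Br)[CH2:1][O:8]1` keeps the bromine on C2.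

The forecaster reasoned that the step should be slow, since the carbonyl pi bond should be strong and the oxygen lone pairs should be poorly aligned. The forecaster reasoned that two pi bonds would be traded for two sigma bonds. It expected a smaller release of energy than in an all-carbon cycloaddition, since a carbon-oxygen single bond would replace a strong carbonyl pi bond.

For all that comes next, the level is ωB97M-V/def2-TZVP//B3LYP-D3(BJ)/def2-SVP in the gas phase, the energies are given in electronic energy and a barrier is counted from the separated molecules, unless something else is named. The calculation gives a barrier of 20.7 kcal/mol at ωB97M-V/def2-TZVP//B3LYP-D3(BJ)/def2-SVP in the gas phase, in electronic energy, above the separated molecules. The blind forecast of 24.0 kcal/mol for the barrier in electronic energy above the separated molecules at ωB97M-V/def2-TZVP//B3LYP-D3(BJ)/def2-SVP in the gas phase was 3.3 kcal/mol too high.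

The level of theory is the first thing to vary, with the saddle point and the minima kept as they are. On the geometries optimised at B3LYP-D3(BJ)/def2-SVP, the saddle point's and those of the minima on both sides, the barrier in electronic energy above the separated molecules in the gas phase comes to 13.8 kcal/mol at B3LYP-D3(BJ)/def2-SVP, 13.7 kcal/mol at B3LYP-D3(BJ)/6-31G(d), 16.2 kcal/mol at M06-2X/6-31G(d), 17.0 kcal/mol at ωB97X-D/def2-SVP and 20.7 kcal/mol at ωB97M-V/def2-TZVP. Taking the level of the geometries as the reference, in electronic energy in the gas phase, the change from B3LYP-D3(BJ)/def2-SVP to B3LYP-D3(BJ)/6-31G(d)//B3LYP-D3(BJ)/def2-SVP moves the barrier, counted from the separated molecules, by 0.1 kcal/mol: the two values count as about the same. Against the same reference, in electronic energy in the gas phase, the change from B3LYP-D3(BJ)/def2-SVP to M06-2X/6-31G(d)//B3LYP-D3(BJ)/def2-SVP raises the barrier, counted from the separated molecules, by 2.4 kcal/mol. The third comparison is of the same kind: in electronic energy in the gas phase, the change from B3LYP-D3(BJ)/def2-SVP to ωB97X-D/def2-SVP//B3LYP-D3(BJ)/def2-SVP raises the barrier, counted from the separated molecules, by 3.2 kcal/mol.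

The medium is the last thing to vary. In the first case, going from the gas phase to a conductor-like polarizable continuum model of acetonitrile at B3LYP-D3(BJ)/def2-SVP, in electronic energy, raises the barrier, counted from the separated molecules, by 1.6 kcal/mol. For the second, going from the gas phase to a conductor-like polarizable continuum model of toluene at B3LYP-D3(BJ)/def2-SVP, in electronic energy, moves the barrier, counted from the separated molecules, by 0.9 kcal/mol: the two values count as about the same. The third case completes the comparison: going from the gas phase to the SMD (solvation model based on density) continuum model of toluene at B3LYP-D3(BJ)/def2-SVP, in electronic energy, moves the barrier, counted from the separated molecules, by 0.7 kcal/mol: the two values count as about the same.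

The step then leads to the ring. It has a -24.8 kcal/mol reaction energy at ωB97M-V/def2-TZVP//B3LYP-D3(BJ)/def2-SVP in the gas phase, in electronic energy, between the minima at the two ends of the path. It also shows a -23.8 kcal/mol reaction energy at B3LYP-D3(BJ)/def2-SVP in the gas phase, in electronic energy, between the minima at the two ends of the path. The calculation adds a -32.3 kcal/mol reaction energy at ωB97M-V/def2-TZVP//B3LYP-D3(BJ)/def2-SVP in the gas phase, in electronic energy, between the separate, relaxed molecules of the two sides. The blind forecast of -18.0 kcal/mol for the reaction energy in electronic energy between the separate, relaxed molecules of the two sides at ωB97M-V/def2-TZVP//B3LYP-D3(BJ)/def2-SVP in the gas phase was 14.3 kcal/mol too high.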